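The bonds to be made and broken are read from the labelled reaction `[CH:3]#[N+:4][CH2-:7].CC(C)(C)C(=O)[CH:6]=[CH2:5]>>CC(C)(C)C(=O)[C@H:6]1[CH:3]=[N:4][CH2:7][CH2:5]1`. The step drawn here, read from left to right, is a 1,3-dipolar cycloaddition of a nitrile ylide to an alkene. Two bonds form, C3-C6 and C7-C5, and no pair of bonded atoms comes apart. The ylide `[CH:3]#[N+:4][CH2-:7]` is a chain of three heavy atoms: C3 carries one hydrogen and a triple bond to N4, N4 bears the formal positive charge, and C7 is a methylene end with the formal negative charge. The alkene `CC(C)(C)C(=O)[CH:6]=[CH2:5]` is a vinyl ketone: C5 is its terminal methylene carbon, and C6 carries one hydrogen and the carbonyl group, whose carbon in turn bears a tert-butyl group. C6-C5 drops to a single bond. The product `CC(C)(C)C(=O)[C@H:6]1[CH:3]=[N:4][CH2:7][CH2:5]1` is a ring of five atoms, one of them nitrogen, and as drawn it has no formal charge on any atom. The triple bond between C3 and N4 of the ylide appears in this ring as the double bond of an imine unit. C6 is a stereocentre in the product, drawn with one configuration and bonded to C3, C5, the carbonyl carbon and a hydrogen. Electronic energies in the gas phase are used throughout; both levels are run on one set of geometries, from B3LYP-D3(BJ)/def2-SVP; reaction energies are differences between the separate, relaxed molecules of the two sides. At B3LYP-D3(BJ)/def2-SVP this step's reaction energy is -69.3 kcal/mol; at ωB97M-V/def2-TZVP it is -75.5 kcal/mol: a shift of -6.2 kcal/mol. Over 262 counted steps of this class, the same change of level shifts the reaction energy by -6.6 kcal/mol in the median, by -7.9 kcal/mol to -5.8 kcal/mol in eight of ten; this step, one of those counted, lies inside that span. With a further step of this class in hand, take 6.6 kcal/mol off its reaction energy at B3LYP-D3(BJ)/def2-SVP to estimate the one at ωB97M-V/def2-TZVP, usually to within 1.3 kcal/mol, as far as that span reaches from the median; the margin is on the shift between the two levels alone, not on how accurate either level is. Applied to this step, the rule turns -69.3 kcal/mol into -75.9 kcal/mol (less 6.6 kcal/mol); the value computed at ωB97M-V/def2-TZVP is -75.5 kcal/mol, 0.4 kcal/mol away, inside the margin.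

How often such an estimate holds was counted on some computed cases of the class; for further cases it may hold less often.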